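I start at the reactant end, with nothing yet changed. Two molecules lie in front of me. One is `C1CC1[N+:6](=[CH2:8])[O-:3]`. It has a cyclopropyl ring on N6, a methylene carbon C8 doubly bonded to N6, and O3 carrying the negative formal charge while N6 carries the positive one. The other is `NC(=O)[CH:2]=[CH2:5]`. Here C2 and C5 share a double bond, C2 bears the amide group, and C5 is a terminal methylene.

Now I look at the product, `NC(=O)[C@H:2]1[CH2:8][N:6](C2CC2)[O:3][CH2:5]1`. It holds a ring of five atoms as drawn. I trace it: C2, C8, N6, O3, C5, and back to C2. The formal charges are gone.

I list what has to happen. C8-C2 forms. O3-C5 forms. C8-N6 drops to a single bond. C2-C5 drops to a single bond. That is the bookkeeping, and I commit to it. The amide ends up on the ring carbon next to C8, and the ring oxygen is joined to the former methylene end of the alkene. The calculation describes the arrangement of the reacting atoms at the saddle point as a ring of five atoms, exo, with the amide carbonyl s-trans to the C2-C5 double bond.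

What is still open? Where on the path does the transition state lie? How far have the two new bonds come there? Do all the bond changes run through in one sweep or in separate portions? And how high is the top?

I need conventions before I read any number. For the bonds, bond orders are Wiberg bond orders in the IAO basis and charges are IAO charges. For the energies, barriers are counted from the complex of the two partners; unless something else is named they are given in electronic energy, in the gas phase, at B3LYP-D3(BJ)/def2-SVP.

Now I walk. I pick a point in the middle region and look at the two gaps that must close, carbon to carbon and oxygen to carbon. There, 51% into the stretch of the path in which the bonds change, the electronic energy at B3LYP-D3(BJ)/def2-SVP in the gas phase stands at 18.3 kcal/mol above the complex of the two partners; C8-C2 is 2.19 Å long (bond order 0.36), O3-C5 is 2.06 Å long (0.37).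

Is the top of the path close to this place? In the calculation, the transition state lies at 54% of the stretch of the path in which the bonds change. I also want a verdict on its position in terms of the bonds themselves, and judged by how far the bond changes have come, the transition state is central.

Next question: which of the two new bonds has come further at the top? The computed bond orders say that at the transition state, O3-C5 and C8-C2 are about equally far along.

And the shape of the whole change? Here along the path the bonds change in one stage.

I move on, past the top, toward the product. What to look at now is again the same pair of distances, together with the energy that goes with them. I take a point on the product side, where 76% into the stretch of the path in which the bonds change, the electronic energy at B3LYP-D3(BJ)/def2-SVP in the gas phase stands at 10.5 kcal/mol above the complex of the two partners; C8-C2 is 1.85 Å long (bond order 0.73), O3-C5 is 1.80 Å long (0.69).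

The last thing left is the height of the top itself. The path's own level yields an 18.6 kcal/mol barrier in electronic energy above the complex of the two partners at B3LYP-D3(BJ)/def2-SVP in the gas phase. On the same geometries, the second level returns a 19.2 kcal/mol barrier in electronic energy above the complex of the two partners at ωB97M-V/def2-TZVP//B3LYP-D3(BJ)/def2-SVP in the gas phase.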